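`CC[C:6]#[N+:5][O-:9].COB(OC)[C:3]#[CH:1]>>CC[c:6]1[n:5][o:9][c:3](B(OC)OC)[cH:1]1`

`C=C[C:6]#[N+:5][O-:9].COB(OC)[C:3]#[CH:1]>>C=C[c:6]1[n:5][o:9][c:3](B(OC)OC)[cH:1]1`

One class holds both reactions shown: taken from left to right as drawn, either one is a 1,3-dipolar cycloaddition of a nitrile oxide to an alkyne.

The ethyl member carries an ethyl group on C6, and the vinyl member carries a vinyl group there; that is the one change between them. On the left-hand side of each reaction stand two separate molecules. One is the nitrile oxide, a chain of C6, N5 and O9, with a triple bond between C6 and N5, a positive formal charge on N5 and a negative one on O9. The other is the alkyne, with a triple bond between C1 and C3, hydrogen on C1, and on C3 a boron atom bearing two methoxy groups. On the right-hand side of each stands one molecule with a five-membered ring, closed in the order C6, N5, O9, C3, C1. Two bonds are new there: C6-C1 and O9-C3. The triple bonds C6-N5 and C1-C3 are gone, each replaced by a ring bond between the same atoms, and the formal charges are gone too. The changed group stands directly on C6, an atom whose bonds change: on the nitrile oxide's carbon on the left-hand side, on a ring carbon on the right-hand side.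

A difference of 1.0 kcal/mol or less is too close to call; above that, the lower reaction energy is the more negative or less positive one; both reaction energies are defined alike: the difference between the separate, relaxed molecules of the two sides, with the left-hand side subtracted; structures are not part of the comparison: reactants and products are those of B3LYP-D3(BJ)/def2-SVP, and so are the harmonic frequencies; only the kind of energy changes; level and medium stay B3LYP-D3(BJ)/def2-SVP and the gas phase; each free energy is that of ideal gases at 1 atm and 298.15 K; both reactions join two molecules into one; the entropy lost with the free motion of two molecules enters only the free energy, with a plus sign.

In electronic energy the reaction energy of the ethyl member is -78.4 kcal/mol and that of the vinyl member -78.1 kcal/mol; neither is named as the lower, since 0.3 kcal/mol is too close to call.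

Taken in free energy, the reaction energy is -60.6 kcal/mol in the ethyl member's case and -59.4 kcal/mol in the vinyl member's: a difference of 1.2 kcal/mol, and the ethyl member lies lower.

The difference, the vinyl member's reaction energy less the ethyl member's, is what a formal exchange would cost or give: the vinyl member's reaction forwards together with the ethyl member's backwards.

The shifts from electronic energy to free energy are +17.8 kcal/mol (the ethyl member) and +18.7 kcal/mol (the vinyl member); the difference between the two changes by 0.9 kcal/mol, from +0.3 kcal/mol to +1.2 kcal/mol.

From 172 reactions of this class 245 pairs were formed and counted: signs aside, the median is 17.8 kcal/mol for a reaction energy's shift and 0.7 kcal/mol for a difference's change, and 1.3 kcal/mol bounds the change in eight pairs out of ten; a lower member can be named in electronic energy in 156 pairs: in free energy the same member is lower in 143, the other in none, and the call is too close in 13; this pair was itself counted for the class.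

On a further pair from this class, no correction is applied: the difference in electronic energy is taken over in free energy, and eight times out of ten that misses by 1.3 kcal/mol or less; the lower member stays the lower in 143 of 156 pairs that can be ranked; one reaction energy alone shifts by 17.8 kcal/mol in the median, at least double the 0.7 kcal/mol of a difference; the 1.3 kcal/mol reflects how the differences scatter, not how accurate the harmonic treatment is.

In this pair the difference changes by 0.9 kcal/mol, within the rule's 1.3 kcal/mol; no ranking can be given in electronic energy; in free energy the ethyl member is the lower.

How often such an estimate holds was counted on some computed cases of the class; for further cases it may hold less often.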